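`C=CC[N+:1](=[CH2:9])[O-:8].c1ccc([C:5]#[CH:2])nc1`

Which of the bonds among N1, C9, O8, C2 and C5 have to be made, and which broken, in `C=CC[N+:1](=[CH2:9])[O-:8].c1ccc([C:5]#[CH:2])nc1>>C=CC[N:1]1[CH2:9][CH:2]=[C:5](c2ccccn2)[O:8]1`?

The step drawn here, read from left to right, is a 1,3-dipolar cycloaddition of a nitrone to an alkyne.

What does the nitrone bring to the step? Its nitrogen, N1, carries three groups: an allyl group, a double bond to the methylene carbon C9, and a single bond to O8. N1 bears the formal positive charge and O8 the formal negative charge. C9 carries two hydrogens. The three atoms C9, N1 and O8 form an open chain, and its two ends, C9 and O8, are the atoms that react.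

What does the alkyne bring? A triple bond joins C2 and C5. C2 is the terminal carbon and carries one hydrogen. C5 carries a pyridine ring, attached through the ring carbon next to the ring nitrogen. The two ends of the triple bond therefore differ: one bears a hydrogen, the other an aromatic ring.

Which atom meets which? C9 bonds to C2, the end with the hydrogen, and O8 bonds to C5, the end with the pyridine ring. Two bonds form, C9-C2 and O8-C5. As drawn, no bond breaks: C9-N1 drops to a single bond, and C2-C5 drops to a double bond. N1-O8 is drawn as a single bond on both sides.

What is new in the product? The two new bonds close a five-membered ring of N1, C9, C2, C5 and O8, and its one double bond lies between C2 and C5. The formal charges on N1 and O8 are gone. C5 now bears O8 and the pyridine ring, and C2 keeps its hydrogen. The allyl group stays on N1, with its own double bond as drawn in the nitrone.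

Both barriers count from the separated molecules, at B3LYP-D3(BJ)/def2-SVP, with geometries and harmonic frequencies of that level, as ideal gases at 298.15 K and 1 atm each; in this class two molecules meet at the saddle point. From electronic to Gibbs free energy a barrier adds three changes: zero-point energy, thermal enthalpy, and entropy times minus the temperature. A correction of +13.8 kcal/mol leads from 3.6 kcal/mol in electronic energy to 17.4 kcal/mol in free energy. The entropy term alone comes to +13.1 kcal/mol: at the saddle point two molecules move as one unit, and free motion has turned into vibration. Over 201 counted reactions of the class: a median of +13.1 kcal/mol, +12.0 kcal/mol to +14.2 kcal/mol for four in five; here it lies inside that range. Adding 13.1 kcal/mol to the electronic barrier of each of these reactions gave the one in free energy to within 1.1 kcal/mol in at least four cases in five: the margin to keep. Here: 16.7 kcal/mol by the sum, 17.4 kcal/mol by the calculation: 0.7 kcal/mol apart, inside the margin. B3LYP-D3(BJ)/def2-SVP puts this step's electronic barrier too low: on the same geometries ωB97M-V/def2-TZVP gives 10.8 kcal/mol.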